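The ring of atoms in which the bonds change comes first. I write the step out: `C/[N+:9]([O-:4])=[CH:3]/C1CC1.O=C1OC[CH:7]=[CH:5]1>>C[N:9]1[O:4][C@@H:5]2C(=O)OC[C@@H:7]2[C@H:3]1C1CC1`. As drawn, from left to right, this step is a 1,3-dipolar cycloaddition of a nitrone to an alkene.

Now I read the left side. C3 carries a cyclopropane ring and stands double-bonded to N9. N9 has a positive formal charge, a methyl group and O4, and O4 has a negative formal charge. In the other molecule, C7 and C5 are joined by a double bond inside a five-membered ring. That ring holds the ester group, and C5 is attached to its carbonyl carbon.

On the right side I find C3-C7 and O4-C5 as new bonds. Two bonds form. C3-N9 drops to a single bond. C7-C5 drops to a single bond. At the saddle point the reacting atoms C3, N9, O4, C5 and C7 form a ring of five atoms. The shape is endo: the rest of the alkene's ring, the ring that holds C7 and C5, points to the side of N9.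

I take that saddle point and the minima on both sides as optimised at B3LYP-D3(BJ)/def2-SVP. Every other level here is a single point on those structures. How high is the barrier at the level of the geometry? What does each other level give, and how far does it stand from that value?

I fix the terms now: here the level is B3LYP-D3(BJ)/def2-SVP in the gas phase, energies are told in electronic energy and a barrier is measured from the separated molecules, save where something else is named. The saddle point carries a barrier of 7.8 kcal/mol at B3LYP-D3(BJ)/def2-SVP in the gas phase, in electronic energy, above the separated molecules. For the whole step I write down a reaction energy of -23.8 kcal/mol at B3LYP-D3(BJ)/def2-SVP in the gas phase, in electronic energy, between the separate, relaxed molecules of the two sides.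

Next I take B3LYP/6-31G(d) on the same structures. The saddle point now carries a barrier of 17.1 kcal/mol at B3LYP/6-31G(d)//B3LYP-D3(BJ)/def2-SVP in the gas phase, in electronic energy, above the separated molecules. The whole step comes to a reaction energy of -15.3 kcal/mol at B3LYP/6-31G(d)//B3LYP-D3(BJ)/def2-SVP in the gas phase, in electronic energy, between the separate, relaxed molecules of the two sides. I note the shift: from B3LYP-D3(BJ)/def2-SVP to B3LYP/6-31G(d)//B3LYP-D3(BJ)/def2-SVP the barrier, counted from the separated molecules, rises by 9.3 kcal/mol; both barriers are in electronic energy in the gas phase.

My last single point stands on those structures too. Here the saddle point carries a barrier of 16.2 kcal/mol at ωB97X-D/def2-TZVP//B3LYP-D3(BJ)/def2-SVP in the gas phase, in electronic energy, above the separated molecules. The whole step comes to a reaction energy of -22.8 kcal/mol at ωB97X-D/def2-TZVP//B3LYP-D3(BJ)/def2-SVP in the gas phase, in electronic energy, between the separate, relaxed molecules of the two sides. I note this shift too: from B3LYP-D3(BJ)/def2-SVP to ωB97X-D/def2-TZVP//B3LYP-D3(BJ)/def2-SVP the barrier, counted from the separated molecules, rises by 8.4 kcal/mol; both barriers are in electronic energy in the gas phase.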